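A: In `C[Si](C)(C)[C:2]1=[N:9][C@H:6](C)[CH2:5]1` a trimethylsilyl group sits on C2, and C6 carries a methyl group and one hydrogen.
B: What stands between those two carbons?
A: On one side N9, with no substituent of its own, double-bonded to C2 and single-bonded to C6. On the other side C5, a methylene carbon bonded to C2 and C6. That closes a four-membered ring of C2, N9, C6 and C5.
B: So the silicon group stands on the carbon of the ring's carbon-nitrogen double bond, and the methyl group on a saturated carbon next to nitrogen. What is on the other side of the arrow?
A: The other side is `C[Si](C)(C)[C:2](=[CH2:5])/[N:9]=[CH:6]\C`, an open chain. Read along it: C5 is a terminal methylene carbon double-bonded to C2, C2 keeps the trimethylsilyl group and is single-bonded to N9, and N9 is double-bonded to C6, which carries the methyl group and one hydrogen.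
B: Which ring bond has gone, then?
A: C5-C6 breaks, the ring bond across from C2-N9. It is the one bond that breaks, and no two atoms become newly joined.
B: And the bonds that stay?
A: C5-C2 rises to a double bond, N9-C6 rises to a double bond, and C2-N9 drops to a single bond. The four atoms stay linked in one chain: C5, C2, N9, C6, in that sequence.
B: What of the stereocentre at C6?
A: It is drawn in the ring and gone in the chain, where C6 has three neighbours and N9-C6 is drawn with C2 and the methyl group on the same side.
B: How high is the barrier to this ring opening?
A: Each number in a solvent rests on single points at the gas-phase geometries, in electronic energy at B3LYP-D3(BJ)/def2-SVP, and is set against the gas phase; the barrier is counted from the minimum at the reactant end of the path; up to 0.5 kcal/mol counts as about the same. The calculation gives the ring opening a barrier of 37.3 kcal/mol in the gas phase.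
B: Acetonitrile raises the barrier by 0.5 kcal/mol in the conductor-like model and raises it by 1.1 kcal/mol in SMD: the first counts as about the same as in the gas phase.
A: Toluene raises the barrier by 0.3 kcal/mol in the conductor-like model and raises it by 0.8 kcal/mol in SMD: the first counts as about the same as in the gas phase.
B: In the conductor-like model the barrier comes out about the same in acetonitrile and in toluene: 0.2 kcal/mol apart.
A: By charge is meant the IAO charge. The labelled atoms are the ring atoms C2, C5, C6 and N9 as drawn, where C5-C6 breaks, C5-C2 and N9-C6 rise to double bonds, and C2-N9 drops to a single bond. Signs aside, the labelled atoms bear 0.11 e more charge at the transition state than at the reactant end of the path.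
B: Take 100 steps computed alike whose labelled atoms bear over 0.10 e more charge, signs aside, at the transition state: acetonitrile in the conductor-like model lowers the barrier in 64 of them, leaves it about the same in 21 and raises it in 15; this step is among the 21 with about the same barrier; in SMD acetonitrile raises this step's barrier.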